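`c1c(Cl)c[cH:3][c:6]([c:7]1[C:1](=O)[CH3:4])-[c:8]1[c:2]2c(n(c(CC)[n:10]2)[C@@H](CCC)C)nc[cH:11]1`

A: The part that moves is the single bond C8-C6, which joins the two ring systems in `c1c(Cl)c[cH:3][c:6]([c:7]1[C:1](=O)[CH3:4])-[c:8]1[c:2]2c(n(c(CC)[n:10]2)[C@@H](CCC)C)nc[cH:11]1`.

B: On the C8 side I read a six-membered ring with one nitrogen, fused to a five-membered ring with two nitrogens. That five-membered ring carries an ethyl group on the carbon between its nitrogens and a branched five-carbon chain on the nitrogen that is not N10.

A: On the C6 side there is a benzene ring with a chlorine opposite C6 and an acetyl group on C7, where C1 is the carbonyl carbon and C4 the methyl carbon.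

B: What kind of motion is this?

A: No bond forms or breaks: this is a turn around the bond between two aromatic rings, by way of the flat form.

B: Where do the numbers for it come from?

A: OrbMol v2 (a neural network potential) supplied the energies and coordinates.

B: Which atoms have to get past each other?

A: Of the four atoms beside the axis, C2 belongs to a fused ring, C11 bears a hydrogen, C7 bears an acyl carbon and C3 bears a hydrogen. In the flat form C2 lines up with C3, and C11 with C7.

B: How far do the rings turn against each other along the path?

A: In the first minimum the twist of one ring against the other is about 45°, at the saddle point 7°, in the second minimum about 50°. At the saddle point the dihedral angle C2-C8-C6-C7 comes to -173°.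

B: How tight does each edge get?

A: Where C2 passes C3, N10···H3 closes to 2.09 Å at the saddle. Where C11 passes C7, the nearest approach is H11···C1 at 2.18 Å.

B: Does the bond at the centre of all this stretch?

A: At the transition state C8-C6 stands at 1.49 Å; it is 1.48 Å in the first minimum and 1.48 Å in the second minimum.

B: Does the acetyl group stay still meanwhile?

A: C7-C1 turns as well on the way.

B: How high does the barrier lie, then?

A: Counting starts at the starting form, in gas-phase electronic energy. The path crosses a saddle point 7.0 kcal/mol above the start. The barrier rests on one initial conformer.

B: And where does the path end, beyond that saddle?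

A: The second minimum sits 2.3 kcal/mol above the first. The molecule then faces a return barrier of 4.7 kcal/mol.

B: What stands behind these energies?

A: The potential aims to copy ωB97M-V in def2-TZVPD.

B: And the other sense of turning, with the fused ring swinging past the acetyl side?

A: The passage with C2 facing C7 was not computed.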